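In the reaction `C/[N+:3]([O-:7])=[CH:8]/c1ccc(Cl)cc1.N#CC[C:2]#[CH:6]>>C[N:3]1[O:7][C:2](CC#N)=[CH:6][C@H:8]1c1ccc(Cl)cc1`, N3 of the first molecule carries a methyl group and the oxygen O7, and a double bond joins it to C8, which carries one hydrogen and a chlorophenyl ring. N3 bears the formal positive charge and O7 the formal negative charge. In the second molecule a triple bond joins C2 and C6: C6 is the terminal carbon and carries one hydrogen, while C2 carries a methylene group that leads on to the cyano group.

The step drawn here, read from left to right, is a 1,3-dipolar cycloaddition of a nitrone to an alkyne.

Two bonds form: C8-C6 joins the carbon bearing the chlorophenyl ring to the terminal carbon, and O7-C2 joins the oxygen to the carbon bearing the cyanomethyl group. Read around the drawn product, N3, O7, C2, C6 and C8 make a five-membered ring. C8-N3 drops to a single bond, and C6-C2, triple in the alkyne, stands as a double bond in the product. At the saddle point the reacting atoms form a ring of five atoms.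

The saddle point and the minima on both sides were optimised at B3LYP-D3(BJ)/def2-SVP, and every other level here is a single point on those structures. How high does the barrier stand at that level? What does each other level do to it? What does the reaction energy come to, level by level? What follows is electronic energy at B3LYP-D3(BJ)/def2-SVP in the gas phase, with each barrier counted from the separated molecules, wherever nothing else is named.

Begin with the levels that carry no dispersion term. Going from B3LYP-D3(BJ)/def2-SVP to B3LYP/6-31G(d)//B3LYP-D3(BJ)/def2-SVP, in electronic energy in the gas phase, raises the barrier, counted from the separated molecules, by 7.7 kcal/mol. Beside that stands the term itself: at B3LYP-D3(BJ)/def2-SVP, in electronic energy, the D3(BJ) dispersion term lowers the barrier, counted from the separated molecules, by 8.4 kcal/mol. The next level keeps the dispersion term and changes the basis set. Going from B3LYP-D3(BJ)/def2-SVP to B3LYP-D3(BJ)/def2-TZVP//B3LYP-D3(BJ)/def2-SVP, in electronic energy in the gas phase, raises the barrier, counted from the separated molecules, by 5.0 kcal/mol. Two levels remain, both with a different functional, and they differ from each other in basis set. Going from B3LYP-D3(BJ)/def2-SVP to M06-2X/6-31G(d)//B3LYP-D3(BJ)/def2-SVP, in electronic energy in the gas phase, raises the barrier, counted from the separated molecules, by 1.2 kcal/mol. Going from B3LYP-D3(BJ)/def2-SVP to M06-2X/def2-TZVP//B3LYP-D3(BJ)/def2-SVP, in electronic energy in the gas phase, raises the barrier, counted from the separated molecules, by 5.9 kcal/mol.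

Now the barriers themselves, in the same order of levels. One set of structures, the saddle point and the minima on both sides as optimised at B3LYP-D3(BJ)/def2-SVP, gives a barrier in electronic energy above the separated molecules in the gas phase of 8.4 kcal/mol at B3LYP-D3(BJ)/def2-SVP, 16.1 kcal/mol at B3LYP/6-31G(d), 16.8 kcal/mol at B3LYP/def2-SVP, 13.4 kcal/mol at B3LYP-D3(BJ)/def2-TZVP, 9.6 kcal/mol at M06-2X/6-31G(d) and 14.3 kcal/mol at M06-2X/def2-TZVP.

Now the reaction energies, in the same order, with the geometry's own level at the head. The calculation finds a reaction energy of -46.7 kcal/mol at B3LYP-D3(BJ)/def2-SVP in the gas phase, in electronic energy, between the separate, relaxed molecules of the two sides, and then a reaction energy of -41.6 kcal/mol at B3LYP/6-31G(d)//B3LYP-D3(BJ)/def2-SVP in the gas phase, in electronic energy, between the separate, relaxed molecules of the two sides. Next stand a reaction energy of -39.8 kcal/mol at B3LYP/def2-SVP//B3LYP-D3(BJ)/def2-SVP in the gas phase, in electronic energy, between the separate, relaxed molecules of the two sides and a reaction energy of -40.4 kcal/mol at B3LYP-D3(BJ)/def2-TZVP//B3LYP-D3(BJ)/def2-SVP in the gas phase, in electronic energy, between the separate, relaxed molecules of the two sides. The two remaining entries are a reaction energy of -53.9 kcal/mol at M06-2X/6-31G(d)//B3LYP-D3(BJ)/def2-SVP in the gas phase, in electronic energy, between the separate, relaxed molecules of the two sides and a reaction energy of -46.8 kcal/mol at M06-2X/def2-TZVP//B3LYP-D3(BJ)/def2-SVP in the gas phase, in electronic energy, between the separate, relaxed molecules of the two sides.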